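Which bonds are gone and which are new across `C[C:5]1(C)[O:1][CH:8]=[C:4]1c1ccc(Cl)cc1>>C[C:5](C)=[C:4](c1ccc(Cl)cc1)[CH:8]=[O:1]`?

In `C[C:5]1(C)[O:1][CH:8]=[C:4]1c1ccc(Cl)cc1`, two methyl groups sit on C5, a para-chlorophenyl group sits on C4, and one hydrogen sits on C8. The step drawn here, read from left to right, is a four-electron ring opening of a 2H-oxete.

The reactant is a four-membered ring of one oxygen and three carbons. O1 links C5 and C8, C8 is joined to C4 by the ring's double bond, and a single bond joins C4 to C5. The product, `C[C:5](C)=[C:4](c1ccc(Cl)cc1)[CH:8]=[O:1]`, is an open-chain aldehyde with a carbon-carbon double bond next to its carbonyl group. C8 and O1 make up that carbonyl group, and C4, which bears C8, and C5 are the two ends of the double bond. From left to right, O1-C5 breaks, leaving O1 bonded to C8 alone. O1-C8 rises to a double bond. C8-C4 drops to a single bond. C4-C5 rises to a double bond. No bond forms between atoms that were apart in the reactant. Each end of the C4-C5 double bond carries two carbon groups and no hydrogen.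

Reaction energies are differences between the reactant and the product, each at its lowest located minimum; the comparison is of electronic energies in the gas phase; the geometries come from B3LYP-D3(BJ)/def2-SVP and stay the same at both levels. For this step the calculation gives a reaction energy of -19.0 kcal/mol at B3LYP-D3(BJ)/def2-SVP and of -16.6 kcal/mol at ωB97M-V/def2-TZVP, a shift of +2.4 kcal/mol. For this class (319 counted steps), the median shift is +4.3 kcal/mol, with eight of ten between +2.6 kcal/mol and +5.8 kcal/mol; this step is among those counted and lies under that span. For a further step of this class, the estimate of the reaction energy at ωB97M-V/def2-TZVP is the value at B3LYP-D3(BJ)/def2-SVP plus 4.3 kcal/mol; the margin is 1.7 kcal/mol (how far the span above reaches from its median); it is the shift's spread that the margin measures: how near either level comes to the true value is another matter. For this step the rule yields -19.0 kcal/mol plus 4.3 kcal/mol, that is -14.7 kcal/mol, against -16.6 kcal/mol at ωB97M-V/def2-TZVP, a gap of 1.9 kcal/mol, outside the margin.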